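Let us begin with what the forecaster could see and what it could not. The structures, the bonds that change, the level and the medium were open to it, and every number of the calculation was hidden. On the board we have `COB(OC)[C:5]1=[CH:1][C@@H:11]2[CH:4]=[CH:7][C@H:10]1[C:2](=O)[O:8]2>>O=[C:2]=[O:8].COB(OC)[c:5]1[cH:10][cH:7][cH:4][cH:11][cH:1]1`. The step drawn here, read from left to right, is a retro-Diels-Alder loss of carbon dioxide from the bicyclic adduct of a 2-pyrone and an alkyne.

Let us read the left side. Six carbons, C1, C5, C10, C7, C4 and C11, make a six-membered ring with two drawn double bonds, C5-C1 and C7-C4. The boronic ester group sits on C5. C2 carries a carbonyl oxygen and is tied to O8, and this bridge joins C10 to C11. Two bonds break, C10-C2 and C11-O8. The right side holds carbon dioxide and a benzene ring that carries the boronic ester group.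

The forecaster reasoned that the new ring and the free carbon dioxide should make the step strongly exergonic. It thought that a lactone bridge of this kind should leave under moderate heating, and it expected a barrier beneath that of an ordinary hydrocarbon case. The forecaster argued that an empty orbital on boron should accept electron density in the ring as C10 turns trigonal. It expected C10-C2 to be the more advanced of the pair, and it expected the polar C11-O8 to lag slightly. The forecaster reasoned that a step this exergonic should reach its transition state soon after the bonds begin to stretch, and it concluded that the transition state should be early.

Now we turn to the calculation. The level is ωB97M-V/def2-TZVP//B3LYP-D3(BJ)/def2-SVP in the gas phase, the energies are given in free energy (harmonic, 1 atm) and a barrier is counted from the reactant at its lowest located minimum, unless something else is named. How high is the climb? The calculation gives a barrier that comes to 17.6 kcal/mol in free energy (harmonic, 1 atm) above the reactant at its lowest located minimum at ωB97M-V/def2-TZVP//B3LYP-D3(BJ)/def2-SVP in the gas phase. The blind forecast of 27.0 kcal/mol for the barrier in free energy (harmonic, 1 atm) above the reactant at its lowest located minimum at ωB97M-V/def2-TZVP//B3LYP-D3(BJ)/def2-SVP in the gas phase lies 9.4 kcal/mol over the calculated value. For the whole step we have a reaction energy of -55.3 kcal/mol in free energy (harmonic, 1 atm) between the separate, relaxed molecules of the two sides at ωB97M-V/def2-TZVP//B3LYP-D3(BJ)/def2-SVP in the gas phase.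

Next we take the carbon-carbon bond to the bridge. The optimised structure has C10-C2 at 1.54 Å at the reactant end of the path and C10-C2 at 1.74 Å at the transition state. The forecast of 2.15 Å for C10-C2 is 0.41 Å longer than the calculated value. On the oxygen side, the path runs from C11-O8 at 1.46 Å at the reactant end of the path to C11-O8 at 1.94 Å at the transition state. The forecast of 2.05 Å for C11-O8 is 0.11 Å longer than the calculated value and counts as a hit.

Now we ask how far each bond has come at the saddle point. Charges are IAO charges and bond orders are Wiberg bond orders in the IAO basis, at B3LYP-D3(BJ)/def2-SVP. The breaking pair carries a C10-C2 bond order of 0.66 at the transition state and a C11-O8 bond order of 0.44. In the ring, the drawn double bonds carry a C5-C1 bond order of 1.67 and a C7-C4 bond order of 1.70. The ring bonds at C10 show a C10-C5 bond order of 1.07 and a C10-C7 bond order of 1.11. The ring bonds at C11 show a C11-C1 bond order of 1.17 and a C4-C11 bond order of 1.18. Inside the leaving fragment we find an O8-C2 bond order of 1.40.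

Then we come to the progress of the breaking pair. C10-C2 has made 28% of its change in bond order, and C11-O8 has made 51% of its change in bond order. Along the path C10-C2 lags behind C11-O8. The blind forecast that C10-C2 would be the more advanced of the pair does not hold. The path has a single stage. On average the two breaking bonds stand at 39% of their change in bond order at the transition state. The blind forecast that the transition state would be early holds: this is an early transition state.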